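The question: how high is the barrier of the step `[C@@H]12[C@@H](OC(=O)C)C[C@@H](C)[C@H](C(=O)O)[C@@]1([C@](C)(CC2(C)C)[CH:10]=[O:9])O.C([OH:5])([C@H]1[N:4](CCC1)[C:3]1=[CH:8]COCC1)=O>>CC1(C)[C@@H]2[C@@H](OC(=O)C)C[C@@H](C)[C@H](C(=O)O)[C@]2(O)[C@@]([C@H:10]([OH:9])[C@@H:8]2/[C:3](=[N+:4]3\[C@@H](CCC3)C(=O)[O-:5])CCOC2)(C1)C`, and what does its transition state look like?

The forecaster could see the structures, the bonds that change, the level and the medium; it could see no number of the calculation. As drawn, the step is an addition of a proline enamine to an aldehyde.

The drawn structures give the following. C10 is the aldehyde carbon of the substrate, O9 is its oxygen, and C10 is attached to a quaternary ring carbon. In the pyranone proline enamine, C8 is doubly bonded to C3, C3 carries N4 of the proline ring, and the carboxylic acid on that ring holds O5 and H5. Three bonds are marked: C10-C8 forms, O9-H5 forms, and H5-O5 breaks. C3-C8 drops to a single bond, C10-O9 turns into a single bond, and N4-C3 becomes double. The product has a positive charge on N4 and a negative charge on O5.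

The forecaster pictured a cyclic arrangement with C8 attacking C10 and the acid handing H5 to O9. It reasoned that a bare alkoxide and a bare carboxylate would be costly in the gas phase. It reasoned that H5 should be moving to O9 while the new carbon-carbon bond was long. It expected H5-O5 to be clearly stretched beyond a normal oxygen-hydrogen bond, and it expected C10-C8 to have the length typical of an enamine addition to an acid-activated carbonyl. The forecaster judged that the quaternary carbon and the nearby methyl groups should raise the barrier above that of a simple aldehyde. It assumed that the partners would lose some of their weak contacts at the saddle point.

Coordinates and energies were produced by OrbMol v2 (a neural network potential). Throughout, energies are gas-phase electronic energy, counted from the complex of the two partners.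

The answer to the first half of the question is a barrier of 23.3 kcal/mol; the blind guess of 15.0 kcal/mol for the barrier was 8.3 kcal/mol too low. For the overall step, the calculation adds a reaction energy of 6.9 kcal/mol, from start to end of the path. One arrangement and conformer of the partners was followed, and a lower one may exist.

The second half concerns the bonds. The Wiberg bond orders stem from GFN2-xTB. Of the bonds drawn as forming, the calculation shows C10-C8 with a bond order of 0.40 at the saddle and O9-H5 with a bond order of 0.13. The acid group shows H5-O5 with a bond order of 0.71. Three further bonds show C3-C8 with a bond order of 1.36, N4-C3 with a bond order of 1.35 and C10-O9 with a bond order of 1.45.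

Now the distances. Between the two carbons, the computed structure shows C10-C8 of length 2.06 Å at the saddle; the guess of 1.95 Å for C10-C8 ended up 0.11 Å too short. The same pair of atoms gives a C10-C8 separation of 1.57 Å at the end of the path. On the aldehyde oxygen, the computation finds an O9-H5 length of 1.53 Å in the transition state and O9-H5 measuring 1.01 Å at the product end of the path. The acid group shows H5-O5 of length 0.98 Å at the path's reactant end and H5-O5 measuring 1.01 Å at the transition state. The forecast of 1.20 Å for H5-O5 lay 0.19 Å too long. The potential stands in for ωB97M-V/def2-TZVPD. A shift fitted to DFT on steps of this kind lowered the energy of the saddle point by three tenths of a kcal/mol. Electronic energies contain no zero-point energy, and a hydrogen moves in this step. A hydrogen bond that is not drawn joins a hydroxyl hydrogen of the substrate to O9 at the saddle point and at the end.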